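What the forecaster could see was a pair of drawn structures, the list of bonds that change, and the level and medium of the calculation to come; what it could not see was any energy, any length or any bond order. The reactant is `C=[C:3]1C(=O)[NH:7][C:1]1=[CH2:8]`, a four-membered lactam ring that carries two exocyclic methylene groups, one on C3 and one, the carbon C8, on C1. The product is `C=[C:3]1C(=O)[NH+:7]=[C-:1][CH2:8]1`, a five-membered ring. Reading one structure against the other, C1-C3 breaks and C3-C8 forms, so that C8 moves from outside the ring into it. In the product as drawn, C1 is bonded only to N7 and C8 and bears a formal negative charge, while N7 bears a formal positive one.

The forecaster reasoned that the step is a shift of C3 from C1 to the neighbouring C8. It thought that trading a carbon-carbon double bond for a two-coordinate carbon and a single bond should cost a great deal of energy. The forecaster argued that the nitrogen next to C1 and the opening of the small ring would soften that cost, but that the reaction should stay strongly endothermic. Its next move was to consider the reverse step, which it expected to have a very small barrier. The forecaster concluded that the forward barrier should therefore stand only a little above the reaction energy. The forecaster inferred that the transition state should be late. It pictured C3 as bridging C1 and C8, with the new bond expected to be largely made and the old one expected to be strongly stretched.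

The geometry of the saddle point comes before any energy. The optimised structure has a single imaginary frequency of 467i cm-1, and three of the four labelled atoms, C1, C3 and C8, form a ring there. For the bond that forms, the computed structure shows a C3-C8 distance of 1.79 Å at the transition state, against a C3-C8 distance of 1.51 Å at the product end of the path. The blind forecast of 1.80 Å for C3-C8 at the transition state came out 0.01 Å too long, which counts as a hit. The bond that breaks starts from a C1-C3 distance of 1.50 Å at the reactant end of the path, and the saddle point has a C1-C3 distance of 1.66 Å at the transition state. On this second length, the forecast of 2.05 Å for C1-C3 came out 0.39 Å too long.

Lengths alone do not say how far each bond has come, and for that question a convention is needed: by bond order is meant the Wiberg bond order in the IAO basis, by charge the IAO charge, at B3LYP-D3(BJ)/def2-SVP. Within that convention the calculation finds a C3-C8 bond order of 0.54 at the transition state and a C1-C3 bond order of 0.67. Expressed as progress, C3-C8 stands at 53% of its change in bond order, and C1-C3 stands at 34% of its change in bond order. For the pair as a whole, the two forming and breaking bonds have made 44% of their change in bond order on average. As to where the saddle point lies on the path, the blind forecast that the transition state would be late does not hold: the saddle point is central.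

The two bonds that only change their order can be read in the same way. The saddle point carries an N7-C1 bond order of 0.95 at the transition state and a C1-C8 bond order of 1.35. The charges on the carbon that ends up two-coordinate are C1 with a charge of 0.12 e at the reactant end of the path and C1 with a charge of -0.13 e at the transition state.

There remains the question of height. The convention for the energies is this: barriers are counted from the minimum at the reactant end of the path; unless something else is named they are given in electronic energy, in the gas phase, at ωB97M-V/def2-TZVP//B3LYP-D3(BJ)/def2-SVP. Between the two ends of the path the calculation gives a 13.4 kcal/mol reaction energy in electronic energy between the minima at the two ends of the path at ωB97M-V/def2-TZVP//B3LYP-D3(BJ)/def2-SVP in the gas phase. The climb to the saddle point can be checked across three functionals on one geometry, beginning with a barrier in electronic energy above the minimum at the reactant end of the path at B3LYP-D3(BJ)/def2-SVP in the gas phase that comes to 79.0 kcal/mol. The second of them yields a barrier in electronic energy above the minimum at the reactant end of the path at M06-2X/def2-TZVP//B3LYP-D3(BJ)/def2-SVP in the gas phase that comes to 74.0 kcal/mol. The reference treatment arrives at a barrier in electronic energy above the minimum at the reactant end of the path at ωB97M-V/def2-TZVP//B3LYP-D3(BJ)/def2-SVP in the gas phase that comes to 74.1 kcal/mol. Against that value, the blind forecast of 48.0 kcal/mol for the barrier in electronic energy above the minimum at the reactant end of the path at ωB97M-V/def2-TZVP//B3LYP-D3(BJ)/def2-SVP in the gas phase came out 26.1 kcal/mol too low. At this level the barrier also stands further above the reaction energy than the forecaster expected, so the reverse barrier is higher than forecast.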